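We start with what sits on the reacting atoms in the reaction as drawn: `CC(=O)O[CH:3]=[CH2:2].N#Cc1cccc([C:8](=[O:6])[O:5][OH:1])c1>>CC(=O)O[C@H:3]1[CH2:2][O:1]1.N#Cc1cccc([C:8]([OH:6])=[O:5])c1`. C3 carries the ester oxygen and shares a double bond with C2, a methylene end. On the partner, O1 carries H1 and is bonded to O5. O5 sits on C8, and C8 also bears the carbonyl oxygen O6 and the ring with its cyano group. Three bonds must form: C2-O1, C3-O1 and H1-O6. Two must break: O1-H1 and O1-O5.

As drawn, from left to right, this step is an epoxidation of an alkene by a peracid (the Prilezhaev reaction).

From the structures one would expect O1 to reach C2 and C3 in one movement while H1 passes over to O6. The forecaster reasoned that the ester oxygen on C3 would leave the alkene only moderately rich in electrons. The forecaster reasoned that the cyano group would make the peracid a stronger electrophile and should ease the barrier. The forecaster reasoned that replacing the weak O1-O5 bond by two strong carbon-oxygen bonds should release a great deal of energy.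

How high is the climb? For what follows, the level is ωB97M-V/def2-TZVP//B3LYP-D3(BJ)/def2-SVP in the gas phase and the energies are given in electronic energy, unless something else is named; a barrier is counted from the separated molecules. In the calculation, the bare electronic energy yields a barrier in electronic energy above the separated molecules at ωB97M-V/def2-TZVP//B3LYP-D3(BJ)/def2-SVP in the gas phase that comes to 21.1 kcal/mol. The blind forecast of 14.0 kcal/mol for the barrier in electronic energy above the separated molecules at ωB97M-V/def2-TZVP//B3LYP-D3(BJ)/def2-SVP in the gas phase came out 7.1 kcal/mol too low.

Now we go through the kinds of energy. Next comes a barrier in electronic energy with zero-point energy above the separated molecules at ωB97M-V/def2-TZVP//B3LYP-D3(BJ)/def2-SVP in the gas phase that comes to 21.2 kcal/mol. Then we write down a barrier in enthalpy above the separated molecules at ωB97M-V/def2-TZVP//B3LYP-D3(BJ)/def2-SVP in the gas phase that comes to 21.0 kcal/mol. The step to free energy brings a barrier in free energy (harmonic, 1 atm) above the separated molecules at ωB97M-V/def2-TZVP//B3LYP-D3(BJ)/def2-SVP in the gas phase that comes to 33.3 kcal/mol. Going from electronic energy to free energy (harmonic, 1 atm) at B3LYP-D3(BJ)/def2-SVP in the gas phase raises the barrier, counted from the separated molecules, by 12.2 kcal/mol. The low modes after Grimme give a barrier in free energy (low modes after Grimme, 1 atm) above the separated molecules at ωB97M-V/def2-TZVP//B3LYP-D3(BJ)/def2-SVP in the gas phase that comes to 34.8 kcal/mol.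

The standard state names the reference that every species is counted from: for dissolved species a fixed concentration in moles per litre, in place of a fixed gas pressure. With harmonic modes this gives a barrier in free energy (harmonic, 1 M) above the separated molecules at ωB97M-V/def2-TZVP//B3LYP-D3(BJ)/def2-SVP in the gas phase that comes to 31.4 kcal/mol. The low modes after Grimme then yield a barrier in free energy (low modes after Grimme, 1 M) above the separated molecules at ωB97M-V/def2-TZVP//B3LYP-D3(BJ)/def2-SVP in the gas phase that comes to 32.9 kcal/mol.

Where does the step lead? The path ends in a -54.0 kcal/mol reaction energy in electronic energy between the minima at the two ends of the path at ωB97M-V/def2-TZVP//B3LYP-D3(BJ)/def2-SVP in the gas phase. The step also carries a -53.0 kcal/mol reaction energy in electronic energy between the minima at the two ends of the path at B3LYP-D3(BJ)/def2-SVP in the gas phase. It also has a -51.9 kcal/mol reaction energy in electronic energy between the separate, relaxed molecules of the two sides at ωB97M-V/def2-TZVP//B3LYP-D3(BJ)/def2-SVP in the gas phase. The blind forecast of -52.0 kcal/mol for the reaction energy in electronic energy between the separate, relaxed molecules of the two sides at ωB97M-V/def2-TZVP//B3LYP-D3(BJ)/def2-SVP in the gas phase came out 0.1 kcal/mol too low, which counts as a hit.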